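I start with the drawing. `CC[C:7]#[N+:9][CH2-:8].c1ccc([C:5]#[CH:6])nc1>>CC[C:7]1=[N:9][CH2:8][CH:6]=[C:5]1c1ccccn1` is the 2-pyridyl member. One partner is `[CH2-:8][N+:9]#[C:7]CC`, and the other is `[CH:6]#[C:5]c1ccccn1`. C7 carries the ethyl group. C8 is the methylene end. N9 stands between them. On the alkyne, C5 carries the pyridyl ring and C6 carries a hydrogen. Two bonds form: C7-C5 and C8-C6. The product has a five-membered ring.

Now the one change. The 3-pyridyl member uses `[CH:6]#[C:5]c1cccnc1` as its alkyne. The ring stays on C5, an atom of a forming bond. Only its nitrogen moves. In the 2-pyridyl member, that nitrogen is bonded to the ring carbon that carries C5. In the 3-pyridyl member, one ring carbon stands between them. I hold on to that and ask what the forecaster made of it.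

The forecaster reasoned that this partner is a strongly nucleophilic dipole. It reasoned that the barrier would depend on how low the empty orbital of the alkyne lies. The forecaster expected the 2-pyridyl ring to lower that orbital further and to take developing negative charge onto its nitrogen. It thought a 3-pyridyl ring could not place that charge on nitrogen by direct conjugation. The forecaster concluded that the 2-pyridyl member should have the lower barrier. The forecaster weighed how far the ring stands from the reacting carbons, and it guessed a figure for the gap.

In the calculation, unless something else is named, barriers are counted from the separated molecules and given in electronic energy, in the gas phase, at ωB97M-V/def2-TZVP//B3LYP-D3(BJ)/def2-SVP. The blind forecast that the 2-pyridyl member would have the lower barrier holds: the barrier in electronic energy above the separated molecules at ωB97M-V/def2-TZVP//B3LYP-D3(BJ)/def2-SVP in the gas phase for the 2-pyridyl member, 4.6 kcal/mol, is lower than that for the 3-pyridyl member, 6.3 kcal/mol. On size, the blind forecast of 1.3 kcal/mol for the gap by which the 2-pyridyl member would lie below the other, both barriers taken in electronic energy above the separated molecules at ωB97M-V/def2-TZVP//B3LYP-D3(BJ)/def2-SVP in the gas phase, came out 0.4 kcal/mol too small, which counts as a hit. Member set against member, the barrier in electronic energy above the separated molecules at ωB97M-V/def2-TZVP//B3LYP-D3(BJ)/def2-SVP in the gas phase of the 3-pyridyl member lies 1.7 kcal/mol above that of the 2-pyridyl member.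

I turn to the two saddle points. The charges are IAO charges and the bond orders are of Wiberg's kind, in the IAO basis, at B3LYP-D3(BJ)/def2-SVP. The transition state is early in both members. Next I check the progress of the forming bonds and the charges on the four alkyne and dipole carbons. The two members are about the same in the mean share of their change in bond order that the two forming bonds have made, the charge on C7, the charge on C8, the charge on C5 and the charge on C6, all at the transition state. I note that and move on. How evenly do C7-C5 and C8-C6 change? The synchronicity at the transition state of the 2-pyridyl member, 0.88, is larger than that at the transition state of the 3-pyridyl member, 0.82.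

Where does the step end? The reaction energy in electronic energy between the separate, relaxed molecules of the two sides at ωB97M-V/def2-TZVP//B3LYP-D3(BJ)/def2-SVP in the gas phase for the 2-pyridyl member, -98.9 kcal/mol, is lower than that for the 3-pyridyl member, -96.2 kcal/mol. One comparison remains. The barrier in electronic energy above the separated molecules at B3LYP-D3(BJ)/def2-SVP in the gas phase for the 2-pyridyl member, 1.6 kcal/mol, is lower than that for the 3-pyridyl member, 3.2 kcal/mol.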